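How far, and which way, does the barrier of this step move between two kinds of calculation on one set of geometries, and what is to be allowed for on a next step of its class?

In `C/[N:8]=[C:9](\C)[O:2][C:3](=O)C1CC1>>C[N:8]([C:9](C)=[O:2])[C:3](=O)C1CC1`, N8 bears a methyl group and is doubly bonded to C9, C9 bears a second methyl group and is singly bonded to O2, and O2 is singly bonded to C3, a carbonyl carbon that bears a cyclopropane ring. The step drawn here, read from left to right, is a Mumm rearrangement.

The reactant is an open chain of four reacting atoms, N8, C9, O2 and C3, and its one ring is the cyclopropane ring on C3. As drawn, the two methyl groups stand on the same side of the N8-C9 double bond, and O2 stands on the side opposite the methyl group of N8. N8 and C3 share no bond in the reactant, and C9 and O2 lie between them. C3 has two oxygen neighbours, its carbonyl oxygen and O2.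

The two structures are isomers, and four bonds change. N8-C3 forms and O2-C3 breaks, so the carbonyl group with its cyclopropane ring passes from O2 to N8. C9-O2 rises to a double bond, and C9-N8 drops to a single bond. The product therefore has a new carbonyl group at C9, with O2 as its oxygen, and N8 now bears two carbonyl carbons, C9 and C3, beside its methyl group.

On geometries from B3LYP-D3(BJ)/def2-SVP throughout: electronic energies in the gas phase, with barriers from the reactant at its lowest located minimum.

This step's barrier reads 20.0 kcal/mol at B3LYP/def2-SVP and 19.5 kcal/mol at B3LYP-D3(BJ)/def2-SVP, a move by -0.5 kcal/mol.

Eight of ten of the 52 steps of its class computed alike show a move between -1.8 kcal/mol and +0.3 kcal/mol, with a median of -0.9 kcal/mol: this step lies inside that span.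

A next step of this class computed alike: its barrier at B3LYP/def2-SVP plus the class's median, give or take 1.2 kcal/mol, is what to expect at B3LYP-D3(BJ)/def2-SVP: it held in eight of ten or more of these steps.

This step's own sum, 19.1 kcal/mol, misses its barrier at B3LYP-D3(BJ)/def2-SVP by 0.4 kcal/mol: within the allowance; with nothing added the two barriers lie 0.5 kcal/mol apart; this step is itself among the 52 steps counted.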